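In `C[CH:3]=[N+:2]=[N-:1].C/[CH:9]=[N:7]/C>>C[C@@H:3]1[N:2]=[N:1][N:7](C)[C@H:9]1C` the bonds to be made are C3-C9 and N1-N7, and no bond is drawn as broken. As drawn, from left to right, this step is a 1,3-dipolar cycloaddition of a diazo compound to an imine. The diazo partner, `C[CH:3]=[N+:2]=[N-:1]`, is diazoethane: a chain of C3, N2 and N1 with double bonds drawn along it, a formal plus charge on the central N2 and a formal minus charge on the terminal N1. C3 carries one methyl group and one hydrogen. The imine, `C/[CH:9]=[N:7]/C`, has a C9-N7 double bond, with a methyl group and a hydrogen on C9 and a methyl group on N7, the two methyl groups trans across that bond. C3-N2 drops to a single bond, and C9-N7 drops to a single bond. The product `C[C@@H:3]1[N:2]=[N:1][N:7](C)[C@H:9]1C` is uncharged as drawn and has a new five-membered ring; C3 and C9 are now stereocentres, each bearing its methyl group and hydrogen. The geometries come from B3LYP-D3(BJ)/def2-SVP; the barriers, electronic energies in the gas phase, count from the separated molecules. Between B3LYP-D3(BJ)/def2-SVP and ωB97M-V/def2-TZVP this step's barrier moves by +2.8 kcal/mol: from 15.8 kcal/mol to 18.6 kcal/mol. Eight of ten of the 67 steps of its class computed alike show a move between +2.0 kcal/mol and +4.2 kcal/mol, with a median of +3.1 kcal/mol: this step lies inside that span. The rule to carry over to a next step of this class computed alike: barrier at B3LYP-D3(BJ)/def2-SVP plus the class's median gives the barrier at ωB97M-V/def2-TZVP, within 1.1 kcal/mol for eight of ten or more of the steps counted. Left as it stands, this step's 15.8 kcal/mol at B3LYP-D3(BJ)/def2-SVP lies 2.8 kcal/mol from its barrier at ωB97M-V/def2-TZVP; the class's median added gives a sum of 18.9 kcal/mol, 0.3 kcal/mol away: within the allowance. This step is itself among the 67 steps counted.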